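`C/[C:3](N)=[N:9]\[CH:4](C)[NH2:7]`

Make C3-N7, break C4-N7: those are the two bonds you have to find in this reaction, `C/[C:3](N)=[N:9]\[CH:4](C)[NH2:7]>>C[C:3](N)(/[N:9]=[CH:4]/C)[NH2:7]`. This step is classed by the bonds that change in it: a carbon-nitrogen bond forms, a carbon-nitrogen bond breaks, a carbon-nitrogen single bond becomes a double bond and a carbon-nitrogen double bond becomes a single bond; the other members are steps that start from one molecule, taken from a public data set and computed anew, that share this pattern. In the steps of one class the same bonds change and the same ones share an atom; the members have at most 10 non-hydrogen atoms.

What do you start from? The reactant is an amidine with a saturated carbon on its imine nitrogen. C3 bears a methyl group and an unlabelled amino group, and it is joined to N9 by the double bond. N9 carries no hydrogen, and its second neighbour is C4. C4 bears one hydrogen, a methyl group and the amino nitrogen N7. Which atom changes partner? N7 does: it starts on C4 and ends on C3, and N9 stands between those two carbons. What happens to the bonds at N9? C3-N9 drops to a single bond, and C4-N9 rises to a double bond. How many atoms take part at the saddle point? Four: C3, N9, C4 and N7 form a ring there. And what is new in the product? C3 now bears two amino groups beside its methyl group and N9, while C4 bears only a methyl group and one hydrogen beside its double bond.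

Measured from the minimum at the reactant end of the path, the two barriers share one level, B3LYP-D3(BJ)/def2-SVP in the gas phase, which also gave geometries and harmonic frequencies; in this class one molecule passes through the saddle point. The energy that vibrations keep at absolute zero, the zero-point energy, differs between starting point and saddle point: that difference is added to the electronic barrier. This step's barrier goes from 62.9 kcal/mol in electronic energy to 60.2 kcal/mol with zero-point energy: by -2.7 kcal/mol. 99 steps of the class are counted: their median correction is -1.6 kcal/mol, and four of five run from -2.5 kcal/mol to -0.8 kcal/mol; this step's correction lies under that range. The rule to carry over: electronic barrier less 1.6 kcal/mol gives the barrier with zero-point energy, within 0.9 kcal/mol for at least four in five counted steps. Applied here the rule yields 61.3 kcal/mol, the calculation 60.2 kcal/mol; that leaves 1.1 kcal/mol, which is outside the margin.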